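The ring in which the bonds change has six atoms at the saddle point of `F/[CH:1]=[CH:6]/[CH:8]=[CH2:5].Fc1cccc([CH:9]=[O:2])c1>>Fc1cccc([C@@H:9]2[CH2:5][CH:8]=[CH:6][C@H:1](F)[O:2]2)c1`: C1, C6, C8 and C5 come from the diene `C=C/C=C/F`, C9 and O2 from the heterodienophile `O=Cc1cccc(F)c1`. That saddle point is endo.

The step drawn here, read from left to right, is a hetero-Diels-Alder reaction of a diene with a heterodienophile.

Which bonds change on the way to the product? C5-C9 and C1-O2 are the two new bonds. C8-C6 rises to a double bond. C5-C8 and C6-C1 drop to single bonds, and C9-O2 drops to a single bond. C1 keeps its fluorine, C9 keeps its fluorinated aryl ring, and O2 stands between these two carbons in the product.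

Where do the structures for the energies come from? The saddle point and the minima on both sides were optimised at B3LYP-D3(BJ)/def2-SVP. Each other level in this text is a single point on those geometries. What does each of them do to the barrier, and how high is the barrier at each? Unless something else is named, barriers are counted from the separated molecules and given in electronic energy, in the gas phase, at B3LYP-D3(BJ)/def2-SVP.

Take the shifts one level at a time, beginning with the level that has the plainest name.

With B3LYP-D3(BJ)/def2-SVP as the reference, B3LYP/6-31G(d)//B3LYP-D3(BJ)/def2-SVP gives a barrier, counted from the separated molecules, that is 8.7 kcal/mol higher, in electronic energy in the gas phase. The next level keeps that basis set. With B3LYP-D3(BJ)/def2-SVP as the reference, B3LYP-D3(BJ)/6-31G(d)//B3LYP-D3(BJ)/def2-SVP moves the barrier, counted from the separated molecules, by no more than 0.4 kcal/mol, in electronic energy in the gas phase: the two values count as about the same. The last level has a functional and a basis set of its own. With B3LYP-D3(BJ)/def2-SVP as the reference, M06-2X/6-311+G(d,p)//B3LYP-D3(BJ)/def2-SVP gives a barrier, counted from the separated molecules, that is 3.2 kcal/mol higher, in electronic energy in the gas phase.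

How high is the barrier itself at each level? For the reference, the calculation returns a barrier of 16.8 kcal/mol at B3LYP-D3(BJ)/def2-SVP in the gas phase, in electronic energy, above the separated molecules. The first single point yields a barrier of 25.5 kcal/mol at B3LYP/6-31G(d)//B3LYP-D3(BJ)/def2-SVP in the gas phase, in electronic energy, above the separated molecules. The second single point gives a barrier of 16.4 kcal/mol at B3LYP-D3(BJ)/6-31G(d)//B3LYP-D3(BJ)/def2-SVP in the gas phase, in electronic energy, above the separated molecules. The third single point has a barrier of 20.0 kcal/mol at M06-2X/6-311+G(d,p)//B3LYP-D3(BJ)/def2-SVP in the gas phase, in electronic energy, above the separated molecules.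

What energy does the whole step carry, from the two starting molecules to the product? The reference has a reaction energy of -27.3 kcal/mol at B3LYP-D3(BJ)/def2-SVP in the gas phase, in electronic energy, between the separate, relaxed molecules of the two sides. The first single point yields a reaction energy of -19.9 kcal/mol at B3LYP/6-31G(d)//B3LYP-D3(BJ)/def2-SVP in the gas phase, in electronic energy, between the separate, relaxed molecules of the two sides. The second single point gives a reaction energy of -27.6 kcal/mol at B3LYP-D3(BJ)/6-31G(d)//B3LYP-D3(BJ)/def2-SVP in the gas phase, in electronic energy, between the separate, relaxed molecules of the two sides. The third single point has a reaction energy of -29.9 kcal/mol at M06-2X/6-311+G(d,p)//B3LYP-D3(BJ)/def2-SVP in the gas phase, in electronic energy, between the separate, relaxed molecules of the two sides.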